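A: The bonds to settle in `COC(=O)[C:3](/[CH:8]=[N:9]/C)=[N+:1]=[N-:6]>>COC(=O)[c:3]1[cH:8][n:9](C)[n:6][n:1]1` start with N9-N6, which has to be made, and no bond has to be broken outright.

B: Then what else changes at those atoms? Read the left side for me.

A: On the left, C3 carries the ester group and the diazo group. N1 is the middle nitrogen of that group, with the formal plus charge, and N6 is the end nitrogen, with the formal minus charge. C3 is also joined to C8, and C8 is doubly bonded to N9, which bears a methyl group.

B: So the open chain runs N6, N1, C3, C8, N9. That is five atoms, with a nitrogen at each end.

A: Yes, and joining those two ends closes a ring of five atoms, a triazole. N9-N6 is the new bond of that ring.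

B: What happens to the double bond between C8 and N9?

A: In a drawing of the triazole with alternating bonds, C8-C3 rises to a double bond and N9-C8 drops to a single bond.

B: Does any atom leave the molecule, the diazo nitrogens included?

A: None leaves, so the two sides are isomers. The formal charges on N1 and N6 are gone on the right. The ester group stays on C3, the methyl group stays on N9, and C8 keeps the one hydrogen of the ring.

B: Where do the nitrogens end up?

A: N1 stands between C3 and N6, and N6 between N1 and N9, so the three nitrogens lie in a row.

B: One molecule in, one molecule out, with one new bond. How high is the pass?

A: No structure was relaxed in a solvent: each number there rests on single points at the gas-phase geometries and is set against the gas phase; energies are electronic, at B3LYP-D3(BJ)/def2-SVP, the barrier counted from the minimum at the reactant end of the path; 0.5 kcal/mol or less counts as about the same. The calculation gives this ring closure a barrier of 7.4 kcal/mol in the gas phase.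

B: In the conductor-like model acetonitrile lowers the barrier by 0.4 kcal/mol and toluene lowers it by 0.2 kcal/mol: both count as about the same as in the gas phase.

A: In SMD acetonitrile lowers the barrier by 0.9 kcal/mol and toluene lowers it by 0.8 kcal/mol.

B: Between the conductor-like model and SMD the barrier differs most for toluene: by 0.6 kcal/mol, SMD's being the lower.

A: The charges are IAO charges. The labelled atoms are C3 with the ester group, C8 with its hydrogen, N9 with its methyl group, and N1 and N6 of the diazo group; at them C8-C3 rises to a double bond, N9-C8 and C3-N1 drop to single bonds, N9-N6 forms, and N1-N6 changes its bond order.

B: Signs aside, the labelled atoms bear 0.22 e less charge at the transition state than at the reactant end of the path. In every 100 steps computed alike whose labelled atoms bear over 0.10 e less charge, signs aside, at the transition state, acetonitrile in the conductor-like model lowers the barrier in 31, raises it in 33 and leaves it about the same in 36: this step belongs to the 36 with about the same barrier; in SMD acetonitrile lowers this step's barrier.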